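A: Start with the left side, `CC/[N:4]=[C:5](\C)[N:3](CC#N)[C:6](C)=O`. The acetyl carbon C6 sits on N3, and N3 also carries the cyanomethyl group. N4 carries the ethyl group and is drawn with a double bond to C5, which bears a methyl group.

B: And the right side?

A: It is `CC[N:4](/[C:5](C)=[N:3]/CC#N)[C:6](C)=O`. There the acetyl carbon sits on N4, beside the ethyl group, and the cyanomethyl group stays on N3.

B: Which bonds change, then?

A: The C6-N4 bond forms and the C6-N3 bond breaks. N3-C5 rises to a double bond, and C5-N4 drops to a single bond. As drawn, from left to right, this step is a 1,3-shift of an acyl group between the two nitrogens of an amidine.

B: What would one expect from the structures alone, for the climb?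

A: The forecaster pictured N4 attacking C6 in a cyclic arrangement. C6 would have to pyramidalize, and the carbonyl oxygen would have to take on negative character with no outside help. Both should cost energy.

B: Would anything ease that cost?

A: The forecaster argued that the amidine nitrogen should be a good nucleophile. It reasoned that the planar amidine should hold N4 close to C6.

B: And the two ends of the step?

A: The forecaster judged the two sides to be close isomers. It reasoned that the cyano group should reduce the donation of the acylated nitrogen into the carbonyl in the reactant. The ethyl group should be a better donor on the acylated N4. The product was expected to lie below the reactant.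

B: How high is the saddle point?

A: What follows is electronic energy at ωB97M-V/def2-TZVP on geometries from B3LYP-D3(BJ)/def2-SVP in the gas phase wherever nothing else is named, with each barrier counted from the reactant at its lowest located minimum. The calculation finds a 30.8 kcal/mol barrier in electronic energy above the reactant at its lowest located minimum at ωB97M-V/def2-TZVP//B3LYP-D3(BJ)/def2-SVP in the gas phase. The blind forecast of 30.0 kcal/mol for the barrier in electronic energy above the reactant at its lowest located minimum at ωB97M-V/def2-TZVP//B3LYP-D3(BJ)/def2-SVP in the gas phase lies 0.8 kcal/mol under the calculated value and counts as a hit.

B: Keep the geometries and change the level?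

A: With the saddle point and the minima on both sides kept as optimised at B3LYP-D3(BJ)/def2-SVP, the barrier in electronic energy above the reactant at its lowest located minimum in the gas phase comes to 30.2 kcal/mol at B3LYP-D3(BJ)/def2-SVP, 29.6 kcal/mol at B3LYP-D3(BJ)/def2-TZVP, 33.1 kcal/mol at M06-2X/6-31G(d), 29.6 kcal/mol at ωB97X-D/def2-TZVP and 30.8 kcal/mol at ωB97M-V/def2-TZVP.

B: And each one set against the level of the geometries?

A: Going from B3LYP-D3(BJ)/def2-SVP to B3LYP-D3(BJ)/def2-TZVP//B3LYP-D3(BJ)/def2-SVP, in electronic energy in the gas phase, moves the barrier, counted from the reactant at its lowest located minimum, by 0.6 kcal/mol, which counts as about the same. Next, going from B3LYP-D3(BJ)/def2-SVP to ωB97X-D/def2-TZVP//B3LYP-D3(BJ)/def2-SVP, in electronic energy in the gas phase, moves the barrier, counted from the reactant at its lowest located minimum, by 0.6 kcal/mol, which counts as about the same. Then, going from B3LYP-D3(BJ)/def2-SVP to M06-2X/6-31G(d)//B3LYP-D3(BJ)/def2-SVP, in electronic energy in the gas phase, raises the barrier, counted from the reactant at its lowest located minimum, by 2.9 kcal/mol.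

B: What happens once a continuum surrounds the molecule?

A: Going from the gas phase to a conductor-like polarizable continuum model of acetonitrile at B3LYP-D3(BJ)/def2-SVP, in electronic energy, lowers the barrier, counted from the reactant at its lowest located minimum, by 3.9 kcal/mol. The second model of that solvent behaves this way: going from the gas phase to the SMD (solvation model based on density) continuum model of acetonitrile at B3LYP-D3(BJ)/def2-SVP, in electronic energy, lowers the barrier, counted from the reactant at its lowest located minimum, by 3.4 kcal/mol. Turning to toluene, going from the gas phase to a conductor-like polarizable continuum model of toluene at B3LYP-D3(BJ)/def2-SVP, in electronic energy, lowers the barrier, counted from the reactant at its lowest located minimum, by 2.1 kcal/mol. Its second model completes the set: going from the gas phase to the SMD (solvation model based on density) continuum model of toluene at B3LYP-D3(BJ)/def2-SVP, in electronic energy, lowers the barrier, counted from the reactant at its lowest located minimum, by 1.6 kcal/mol.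

B: Where does the step lead?

A: The computed path ends with a -0.6 kcal/mol reaction energy in electronic energy between the minima at the two ends of the path at B3LYP-D3(BJ)/def2-SVP in the gas phase. The same ends give a -1.8 kcal/mol reaction energy in electronic energy between the minima at the two ends of the path at ωB97M-V/def2-TZVP//B3LYP-D3(BJ)/def2-SVP in the gas phase. The separate molecules show a -2.0 kcal/mol reaction energy in electronic energy between the separate, relaxed molecules of the two sides at ωB97M-V/def2-TZVP//B3LYP-D3(BJ)/def2-SVP in the gas phase. The blind forecast of -3.0 kcal/mol for the reaction energy in electronic energy between the separate, relaxed molecules of the two sides at ωB97M-V/def2-TZVP//B3LYP-D3(BJ)/def2-SVP in the gas phase lies 1.0 kcal/mol under the calculated value and counts as a hit.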